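The step is drawn as `C(C#CC#C/[CH:4]=[CH:1]/C(OC)=O)CC.[CH:9]1[CH:2]=[CH:7]C[CH:5]=1.C(F)(F)(c1cc(cc(NC(=S)NC2CCCCC2)c1)C(F)(F)F)F>>C([C@H:1]1[C@@H:4]([C@@H:7]2[CH:2]=[CH:9][C@H:5]1C2)C#CC#CCCC)(OC)=O.C1C(CCCC1)NC(Nc1cc(C(F)(F)F)cc(C(F)(F)F)c1)=S`. In the substrate, C4 and C1 are the alkene carbons: C1 carries the methyl ester group, and C4 carries an alkyne carbon of the chain with the triple bonds. In the cyclopentadiene, C7-C2 and C9-C5 are the drawn double bonds, C2-C9 is the drawn single bond between them, and the methylene group of the ring joins C5 and C7. The aryl cyclohexyl thiourea, with its trifluoromethyl groups on the aryl ring, appears unchanged on both sides of the arrow, and none of its atoms bears a label. The reaction is a Diels-Alder reaction of an unsaturated carbonyl compound with a thiourea beside it. C4-C7 and C1-C5 form between the substrate and the cyclopentadiene. C4-C1 drops to a single bond, C7-C2 falls to a single bond, C9-C5 becomes single, and C2-C9 becomes double. C1 and C4 differ in their substituents. Which new bond is the shorter at the transition state, the one at C1 or the one at C4? C1-C5 at the saddle point, 2.27 Å, is longer than C4-C7, 2.14 Å. The product has C4-C7 of length 1.57 Å at the path's end and C1-C5 measuring 1.57 Å in the path's last minimum. What do the bonds look like at the saddle point when their orders are compared? The bond orders are Wiberg's, taken from GFN2-xTB. The saddle point carries a C4-C7 bond order of 0.34 in the transition state and a C1-C5 bond order of 0.28. The alkene unit of the substrate shows a C4-C1 bond order of 1.38. The cyclopentadiene ring shows a C7-C2 bond order of 1.43, a C9-C5 bond order of 1.47 and a C2-C9 bond order of 1.41. Energy is the remaining question: how high does the barrier lie, and where does the step end? Gas-phase electronic energy is meant, counted from the starting minimum; at the start of the path the molecules form one complex. Structures and energies come from OrbMol v2, which is a neural network potential. The potential imitates ωB97M-V with def2-TZVPD. A small network taught on like steps at the potential's target DFT level corrected geometries and energies alike. This step has an 18.1 kcal/mol barrier. Its overall balance is a -22.1 kcal/mol reaction energy from one end of the path to the other, where the products stay together as one complex. The start is one located arrangement of the partners, in one conformer, which need not be the lowest. The drawing leaves out a hydrogen bond from a hydrogen on nitrogen of the aryl cyclohexyl thiourea to a carbonyl oxygen, present at all three points. The carbonyl group on the alkene lies away from the diene (exo), and the other approach is not told here.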